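Let us begin at the reactant end of the path, before any bond has started to change. What do you have in front of you? Two separate molecules, and here is the whole change, drawn with labels on the reacting atoms: `C[c:1]1[n:6][cH:2][cH:7][n:10][n:11]1.CC(=O)[C:3](C)=[CH2:8]>>CC(=O)[C@@:3]1(C)[C@H:7]2[CH:2]=[N:6][C@:1](C)([N:11]=[N:10]2)[CH2:8]1`. The step drawn here, read from left to right, is a Diels-Alder reaction of an azine with an alkene.

Which molecule is which? The azine is `C[c:1]1[n:6][cH:2][cH:7][n:10][n:11]1`, a six-membered ring that holds three nitrogens and three carbons. Walk round it with me: C1, N6, C2, C7, N10, N11, and back to C1. So N10 and N11 are neighbours, and N6 stands between C1 and C2. The alkene is `[CH2:8]=[C:3](C)C(C)=O`, and its double bond is C8-C3.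

What sits at the reacting atoms? On the azine, the two carbons that react are C1 and C7, three bonds apart whichever way you go round the ring. C1 carries a methyl group and has two nitrogens as neighbours, N6 and N11. C7 carries a hydrogen and has N10 on one side and C2 on the other, and C2 carries a hydrogen too. On the alkene, C8 is a methylene end with two hydrogens. C3 is the substituted end: it carries a methyl group and an acetyl group, and the carbonyl carbon of that acetyl group is bonded directly to C3.

Which bonds change? Two new bonds form: C1-C8 joins the ring carbon with the methyl group to the methylene end, and C7-C3 joins the ring carbon with the hydrogen to the alkene carbon with its two groups. Does any bond break outright? None does. C8-C3 drops to a single bond. And the azine ring? In the product, N11-N10 and N6-C2 are drawn as double bonds, and C1-N11, N10-C7, C1-N6 and C2-C7 are drawn as single bonds.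

What does the product look like, then? C1 and C7 are now bridgeheads, joined by three bridges of two atoms each: N6 and C2, N11 and N10, C8 and C3. The methyl group on C1 stays on C1, and the methyl and acetyl groups on C3 stay on C3. C8 keeps its two hydrogens.

Energies are electronic, at B3LYP-D3(BJ)/def2-SVP in the gas phase, counted from the complex of the two partners; how far a bond has come means the share made of its change in Wiberg bond order between the path's two ends. 25.4 kcal/mol up to the saddle point, -1.2 kcal/mol from end to end of the path. The saddle point has C1-C8 at 2.02 Å (bond order 0.46) and C7-C3 at 2.22 Å (bond order 0.34). At the saddle point the two forming bonds have come 43% of their way on the mean; its class, 210 steps computed alike, has a median of 42%, with eight of ten from 39% to 44%: this step lies at the upper edge of that span, within a point of its end. Of these steps the half with a reaction energy of -7.0 kcal/mol or under has its saddle points at a median of 41%, the other half at 43%: in this class the bonds have come less far at the saddle points of the more downhill steps; this step is of the less downhill half. Its class beside two others computed alike, in the order of their median reaction energies; each gives that median and the median of how far the bonds have come at the saddle points: a 1,3-dipolar cycloaddition of a nitrile ylide to an alkyne, 46 steps: -91.5 kcal/mol, 16%; a transfer of two hydrogens from formic acid to an imine, drawn as one step, 37 steps: -17.3 kcal/mol, 50%; this step's class, 210 steps: -7.0 kcal/mol, 42%. Within 3 points of the median of this step's class: there lie eight of ten or more of its steps, and so much a next step of the class has to allow for; less far the more downhill that next step is. For steps of this kind the more reliable ωB97M-V/def2-TZVP puts the reaction energy about 6 kcal/mol lower than B3LYP-D3(BJ)/def2-SVP does, which would make it about -7 kcal/mol for this step. At ωB97M-V/def2-TZVP the median reaction energy for this step's class would be about -13 kcal/mol in place of -7.0 kcal/mol.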